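The question is which bonds change in the step `C[C:4]1=[CH:3][C:9](=O)[C@@H:7]1C1OCCO1>>C/[C:4]([CH:3]=[C:9]=O)=[CH:7]/C1OCCO1`, and how high its barrier is.

C7, the saturated carbon of the four-membered ring, carries a hydrogen and the dioxolane ring, attached through the dioxolane carbon that stands between its two oxygens. Its neighbours are C9, the carbonyl carbon, and C4, which carries the methyl group. C4 is drawn double-bonded to C3, and C3 carries a hydrogen and is bonded to C9. So C3, C4, C7 and C9 close a four-membered ring, and the reactant is a cyclobutenone with the methyl group and the dioxolane ring on neighbouring carbons. C7 is a stereocentre.

What does the product side ask of this ring? In the product the four carbons stand in an open chain, with C7 at one end and C9 at the other, and the oxygen is still on C9. The ring is gone, so C9-C7 breaks. This is the one bond that breaks, and no bond forms anew; the other three changes are changes of bond order along the chain. C9 is joined to C3 by a single bond in the reactant, and C9-C3 rises to a double bond, which gives C9 two double bonds, one to C3 and one to its oxygen. C3-C4 drops to a single bond. C4-C7 rises to a double bond, so C7 is no stereocentre in the product. The methyl group and the dioxolane ring each stay on their carbon. In the product they are drawn trans across C4-C7. The product is thus a vinylketene, a ketene end carried on a carbon-carbon double bond.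

Each number in a solvent rests on single points at the gas-phase geometries, in electronic energy at B3LYP-D3(BJ)/def2-SVP, and is set against the gas phase; the barrier is counted from the minimum at the reactant end of the path; up to 0.5 kcal/mol counts as about the same. For the opening of this ring the calculation gives a barrier of 29.2 kcal/mol in the gas phase. For acetonitrile, the conductor-like model raises the barrier by 1.8 kcal/mol; SMD raises it by 2.0 kcal/mol. For toluene, the conductor-like model raises the barrier by 1.0 kcal/mol; SMD raises it by 1.5 kcal/mol. Acetonitrile leaves the barrier 0.8 kcal/mol above where toluene leaves it, both in the conductor-like model. By charge is meant the IAO charge. The labelled atoms are, as drawn, the four carbons of the reactant's ring, C3, C4, C7 and C9: C9-C7 breaks, C9-C3 and C4-C7 rise to double bonds, and C3-C4 drops to a single bond. The labelled atoms bear 0.22 e more charge, whatever its sign, at the transition state than at the reactant end of the path. Take 100 steps computed alike whose labelled atoms bear over 0.10 e more charge, signs aside, at the transition state: acetonitrile in the conductor-like model lowers the barrier in 64 of them, leaves it about the same in 20 and raises it in 16; this step is among the 16 with the higher barrier; in SMD acetonitrile raises this step's barrier.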